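The bonds to be made and broken stand in the reaction `[CH2:5]=[S+:3][O-:7].CCOC(=O)[C:4]#[CH:9]>>CCOC(=O)[C:4]1=[CH:9][O:7][S:3][CH2:5]1`: C5-C4 and O7-C9 are the two that form, and no connection between atoms of a reactant is lost. C5-S3 is a double bond in `[CH2:5]=[S+:3][O-:7]` and drops to a single bond in the product. C4-C9 is a triple bond in `[CH:9]#[C:4]C(=O)OCC` and drops to a double bond. S3-O7 is drawn as a single bond on both sides, with a formal positive charge on S3 and a formal negative charge on O7 in the reactant and neither charge in the product. The three atoms C5, S3 and O7 make up a chain, and its two ends, C5 and O7, are the atoms that take on new bonds. The alkyne offers two carbons: C4 bears the ethyl ester group, and C9 is the terminal carbon with its hydrogen. The drawn product pairs C5 with the ester-bearing C4 and O7 with the terminal C9. Going round the ring of `CCOC(=O)[C:4]1=[CH:9][O:7][S:3][CH2:5]1`, C4 is joined to C9 by the double bond, C9 to O7, O7 to S3, S3 to C5 and C5 to C4, so a five-membered ring closes with the ester group on C4. C5 keeps its two hydrogens, C9 keeps its one, and no hydrogen changes place. Sulfur ends with two single bonds, one to O7 and one to C5. The question for this step is how high its saddle point stands.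

Each number in a solvent rests on single points at the gas-phase geometries, in electronic energy at B3LYP-D3(BJ)/def2-SVP, and is set against the gas phase; the barrier is counted from the complex of the two partners; up to 0.5 kcal/mol counts as about the same. The calculation gives this step a barrier of 16.9 kcal/mol in the gas phase. At that saddle point the reacting atoms C5, S3, O7, C9 and C4 form a ring of five atoms. For acetonitrile, the conductor-like model lowers the barrier by 1.2 kcal/mol; SMD lowers it by 2.5 kcal/mol. The ester group stays on C4 throughout the step. For toluene, the conductor-like model lowers the barrier by 0.6 kcal/mol; SMD lowers it by 1.8 kcal/mol. The ethyl part of the ester group takes no part in the bond changes. Of the two solvents in the conductor-like model, acetonitrile gives the lower barrier, by 0.6 kcal/mol. S3 stays bonded to both C5 and O7 throughout the step. Charges are IAO charges. The labelled atoms are C5, S3 and O7 of `[CH2:5]=[S+:3][O-:7]` and C4 and C9 of `[CH:9]#[C:4]C(=O)OCC`: at them C5-C4 and O7-C9 form, C5-S3 drops to a single bond, C4-C9 drops to a double bond, and S3-O7 is drawn single on both sides. Signs aside, the labelled atoms bear 0.46 e less charge at the transition state than at the reactant end of the path. In every 100 steps computed alike whose labelled atoms bear over 0.10 e less charge, signs aside, at the transition state, acetonitrile in the conductor-like model lowers the barrier in 30, raises it in 35 and leaves it about the same in 35: this step belongs to the 30 with the lower barrier; in SMD acetonitrile lowers this step's barrier.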